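Start with what you can read off the drawing, `Br[c:6]1nc[cH:9][n:2][n:4]1.c1ccc(CC[C:5]#[CH:7])cc1>>Br[c:6]1nc[cH:9][cH:7][c:5]1CCc1ccccc1.[N:2]#[N:4]`. What sits on the reacting atoms? In the six-membered ring with its three nitrogen atoms, C6 carries a bromine and C9 a hydrogen, while N4 and N2 are bonded to each other and carry no group. On the alkyne, C7 is the terminal carbon with its hydrogen, and C5 carries a two-carbon chain that ends in a phenyl ring. As drawn, from left to right, this step is a Diels-Alder reaction of a triazine or pyridazine with an alkyne in which dinitrogen leaves in the same kinetic step. From the saddle point the path followed at this level leads down to the aromatic ring and dinitrogen and passes the bicyclic adduct's geometry without stopping at a minimum.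

Which atoms pair up? Look across the ring, and you find C6 and C9 at opposite corners, linked on one side through N4 and N2, and on the other through the unlabelled ring nitrogen next to C6 and the unlabelled ring carbon next to C9. C6-C5 forms and C9-C7 forms: the carbon with the bromine is joined to the alkyne carbon with the chain, and the ring carbon with the hydrogen to the terminal alkyne carbon. Which bonds must go? C6-N4 breaks and N2-C9 breaks, and N4 and N2 are then attached to each other alone, now by a triple bond, as the dinitrogen on the right of the drawing. And what do you have beside it? A new six-membered ring with a single nitrogen atom, in which C5-C7, the triple bond of the alkyne, is now a ring bond. C5 bears its chain as a ring atom next to C6 with its bromine, and C7 and C9 are neighbouring ring carbons with one hydrogen each.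

Harmonic frequencies, geometries and energies all come from B3LYP-D3(BJ)/def2-SVP; ideal gases, 1 atm each, 298.15 K; both barriers are heights above the separated molecules; throughout this class two molecules meet at the saddle point. From electronic to Gibbs free energy a barrier adds three changes: zero-point energy, thermal enthalpy, and entropy times minus the temperature. This step's barrier goes from 16.6 kcal/mol in electronic energy to 31.2 kcal/mol in free energy: by +14.6 kcal/mol. The entropy term alone comes to +14.4 kcal/mol: at the saddle point two molecules move as one unit, and free motion has turned into vibration. A median correction of +14.1 kcal/mol comes from 296 counted steps of the class; the range +12.9 kcal/mol to +15.4 kcal/mol covers four of five; the step told here lies inside that range. Add 14.1 kcal/mol to a further step's electronic barrier to estimate its barrier in free energy; of the class's counted steps at least four in five lay within the margin, 1.3 kcal/mol. This step's own sum, 30.7 kcal/mol, misses the computed 31.2 kcal/mol by 0.5 kcal/mol: inside the margin.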